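Look at the groups drawn on or next to the reacting atoms in `C/[N+:4]([CH2-:3])=[CH:2]\C#N.CO[CH:1]=[CH2:8]>>CO[C@H:1]1[C@@H:2](C#N)[N:4](C)[CH2:3][CH2:8]1`: a cyano group on C2, a methyl group on N4, a methoxy group on C1. The step drawn here, read from left to right, is a 1,3-dipolar cycloaddition of an azomethine ylide to an alkene.

What is each molecule? The ylide is a chain of three heavy atoms, C2, N4 and C3, with the methyl group and the cyano group as its substituents. C3 is a methylene end and carries the formal negative charge. N4, in the middle, carries the formal positive charge. C2 holds one hydrogen and the cyano group, and the drawing gives it a double bond to N4. The alkene is methyl vinyl ether. You find one hydrogen and the methoxy group on C1, attached through the oxygen, while C8 is a methylene end. C1 and C8 share the double bond.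

Which atoms meet? Read the labels across the arrow. C2 of the ylide joins C1 of the alkene, the carbon with the methoxy group, so C2-C1 is a new bond. C3 joins C8, so C3-C8 is a new bond. That makes two bonds that form. C1-C8 drops to a single bond, and so does C2-N4. C3-N4 is drawn as a single bond on both sides of the arrow.

What is new in the product? A saturated five-membered ring of C1, C2, N4, C3 and C8, with no formal charges. C1 now bears the methoxy group and one hydrogen, C2 the cyano group and one hydrogen, N4 the methyl group, and C3 and C8 are ring methylene groups. C1 and C2 are stereocentres, each drawn with a defined configuration.

Geometries from B3LYP-D3(BJ)/def2-SVP; on them electronic energies in the gas phase, barriers from the complex of the two partners. Counted from the separated molecules this step's barrier at B3LYP-D3(BJ)/def2-SVP is 1.0 kcal/mol: the two first bind to a complex 7.1 kcal/mol below them, and it is from that complex that the climb to the saddle point starts; so the barriers here count from it. Keep basis-set superposition in mind: with a double-zeta basis, partners that sit close use each other's basis functions, so the complex and the saddle point both come out a few kcal/mol too low relative to the separated molecules.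

8.1 kcal/mol at B3LYP-D3(BJ)/def2-SVP, 9.9 kcal/mol at ωB97M-V/def2-TZVP: this step's barrier moves by +1.8 kcal/mol between the two. Its class, 308 steps computed alike, has a median of +1.5 kcal/mol for that change, with eight of ten from +0.4 kcal/mol to +2.5 kcal/mol: this step lies inside that span. In eight of ten or more of these steps the class's median, added to the barrier at B3LYP-D3(BJ)/def2-SVP, gave the barrier at ωB97M-V/def2-TZVP to within 1.1 kcal/mol: on a next step of the class computed alike allow for that much. This step's own sum, 9.6 kcal/mol, misses its barrier at ωB97M-V/def2-TZVP by 0.3 kcal/mol: within the allowance; with nothing added the two barriers lie 1.8 kcal/mol apart; this step is itself among the 308 steps counted.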